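`COC(=O)[C:5]1=[CH:6][C@@H:9]2C[C@](C)(CO)[C@H:7]1[O:4][C:8]2=O`

The ester group sits on C5, which carries the double bond to C6. C7 is bonded to C5, to O4 and to the quaternary carbon bearing the methyl and hydroxymethyl groups, while C9 is bonded to C6, to C8 and to a ring methylene. The bridge of O4 and C8, with its carbonyl oxygen, links C7 and C9. The step as drawn is `COC(=O)[C:5]1=[CH:6][C@@H:9]2C[C@](C)(CO)[C@H:7]1[O:4][C:8]2=O>>COC(=O)[C:5]1=[CH:7][C@@](C)(CO)C[CH:9]=[CH:6]1.O=[C:8]=[O:4]`. The step drawn here, read from left to right, is a retro-Diels-Alder loss of carbon dioxide from the bicyclic adduct of a 2-pyrone and an alkene. C9-C8 and C7-O4 break, so the bridge leaves as carbon dioxide. C6-C5 drops to a single bond, C9-C6 and C5-C7 rise to double bonds, and O4-C8 rises to a double bond.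

The forecaster pictured one concerted event with no polar intermediate. It reasoned that the cost would depend mainly on how much of the two breaking bonds would be lost before the new pi bonds were established. The forecaster expected conjugation of the ester group with the new diene to lower the barrier. It expected the opening of the bicyclic cage to lower the barrier as well. The forecaster reasoned that forming carbon dioxide and a conjugated diene would make the step downhill. It expected the trade of two sigma bonds for pi bonds to keep that drop from being dramatic.

Unless something else is named, an energy here is an electronic energy at ωB97M-V/def2-TZVP on geometries from B3LYP-D3(BJ)/def2-SVP in the gas phase, and a barrier is counted from the reactant at its lowest located minimum. The calculation gives a 39.1 kcal/mol barrier in electronic energy above the reactant at its lowest located minimum at ωB97M-V/def2-TZVP//B3LYP-D3(BJ)/def2-SVP in the gas phase. The blind forecast of 32.0 kcal/mol for the barrier in electronic energy above the reactant at its lowest located minimum at ωB97M-V/def2-TZVP//B3LYP-D3(BJ)/def2-SVP in the gas phase was 7.1 kcal/mol too low.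

The bare electronic energy is the first of several kinds of energy for this saddle point. The next kind brings a 36.7 kcal/mol barrier in electronic energy with zero-point energy above the reactant at its lowest located minimum at ωB97M-V/def2-TZVP//B3LYP-D3(BJ)/def2-SVP in the gas phase. Thermal terms then bring a 37.0 kcal/mol barrier in enthalpy above the reactant at its lowest located minimum at ωB97M-V/def2-TZVP//B3LYP-D3(BJ)/def2-SVP in the gas phase. The following kind yields a 36.4 kcal/mol barrier in free energy (harmonic, 1 atm) above the reactant at its lowest located minimum at ωB97M-V/def2-TZVP//B3LYP-D3(BJ)/def2-SVP in the gas phase. A separate treatment of the soft vibrations yields a 36.3 kcal/mol barrier in free energy (low modes after Grimme, 1 atm) above the reactant at its lowest located minimum at ωB97M-V/def2-TZVP//B3LYP-D3(BJ)/def2-SVP in the gas phase. The standard state of a free energy for dissolved species fixes the concentration of each species in place of its pressure. That state appears in a 36.4 kcal/mol barrier in free energy (harmonic, 1 M) above the reactant at its lowest located minimum at ωB97M-V/def2-TZVP//B3LYP-D3(BJ)/def2-SVP in the gas phase. Its partner is a 36.3 kcal/mol barrier in free energy (low modes after Grimme, 1 M) above the reactant at its lowest located minimum at ωB97M-V/def2-TZVP//B3LYP-D3(BJ)/def2-SVP in the gas phase.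

The count can also start from the other zero that the path offers. From there the calculation arrives at a 39.0 kcal/mol barrier in electronic energy above the minimum at the reactant end of the path at ωB97M-V/def2-TZVP//B3LYP-D3(BJ)/def2-SVP in the gas phase.

What remains is where the step leads. The path ends with a reaction energy of -5.4 kcal/mol in electronic energy between the minima at the two ends of the path at ωB97M-V/def2-TZVP//B3LYP-D3(BJ)/def2-SVP in the gas phase. The geometry method records a reaction energy of -8.1 kcal/mol in electronic energy between the minima at the two ends of the path at B3LYP-D3(BJ)/def2-SVP in the gas phase. The products show a reaction energy of -1.9 kcal/mol in electronic energy between the separate, relaxed molecules of the two sides at ωB97M-V/def2-TZVP//B3LYP-D3(BJ)/def2-SVP in the gas phase. The blind forecast of -14.0 kcal/mol for the reaction energy in electronic energy between the separate, relaxed molecules of the two sides at ωB97M-V/def2-TZVP//B3LYP-D3(BJ)/def2-SVP in the gas phase was 12.1 kcal/mol too low.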